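The bonds to be made, and the two triple bonds that lose order, are named by the atom labels of the reaction as drawn: `CCOC(=O)[C:8]#[N+:3][S-:4].CC[C:1]#[C:7]C(=O)OC>>CCOC(=O)[c:8]1[n:3][s:4][c:1](CC)[c:7]1C(=O)OC`. The step drawn here, read from left to right, is a 1,3-dipolar cycloaddition of a nitrile sulfide to an alkyne. The nitrile sulfide `CCOC(=O)[C:8]#[N+:3][S-:4]` has C8 triply bonded to N3. N3 carries the formal positive charge, and S4, bonded to N3 alone, carries the formal negative charge. Beyond the triple bond, C8 bears an ethyl ester group through its carbonyl carbon, whereas S4 bears no substituent. The alkyne `CC[C:1]#[C:7]C(=O)OC` is internal: C1 bears an ethyl group, C7 bears a methyl ester group, and neither alkyne carbon carries a hydrogen. Two bonds form, each joining an end of the nitrile sulfide to an end of the alkyne. C8-C7 is the new bond between the two carbons that bear ester groups, and S4-C1 is the new bond between sulfur and the carbon that bears the ethyl group. C8-N3 and C7-C1 remain as connections between the same atoms, but neither is drawn as a triple bond in the product. No atom leaves either molecule. The product `CCOC(=O)[c:8]1[n:3][s:4][c:1](CC)[c:7]1C(=O)OC` is an isothiazole, a five-membered ring of N3, S4, C1, C7 and C8 that carries no formal charges. Its two ester groups stand on neighbouring ring carbons, C8 and C7, and the ethyl group on C1 stands next to the ring sulfur. On geometries from B3LYP-D3(BJ)/def2-SVP throughout: electronic energies in the gas phase, with barriers from the separated molecules. 7.5 kcal/mol at M06-2X/def2-TZVP, 5.3 kcal/mol at ωB97M-V/def2-TZVP: this step's barrier moves by -2.2 kcal/mol between the two. Eight of ten of the 298 steps of its class computed alike show a move between -2.5 kcal/mol and -1.2 kcal/mol, with a median of -1.8 kcal/mol: this step lies inside that span. A next step of this class computed alike: its barrier at M06-2X/def2-TZVP plus the class's median, give or take 0.7 kcal/mol, is what to expect at ωB97M-V/def2-TZVP: it held in eight of ten or more of these steps. For this step too the sum came within the allowance: 5.7 kcal/mol, 0.4 kcal/mol from its barrier at ωB97M-V/def2-TZVP.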